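Here is the step, and you begin with the groups on its reacting atoms: `C[C:2](=[CH2:9])[N-:1][N+:5]#[C:8]c1ccccc1>>C[C:2]1=[N:1][N:5]=[C:8](c2ccccc2)[CH2:9]1`. What sits at C8? A phenyl group, with C8 bonded to N5 by a triple bond. What sits at C9? Two hydrogens, which make it a terminal methylene, and a double bond to C2, which carries a methyl group and N1.

The step drawn here, read from left to right, is a 1,5-electrocyclisation of an N-vinyl nitrile imine.

What is the reactant, then? It is an open chain of five atoms, running C9, C2, N1, N5, C8, with a formal negative charge on N1 and a formal positive charge on N5. What is the product? It is a neutral molecule built on a five-membered ring of three carbons and two nitrogens. The two are isomers: nothing enters and nothing leaves, and the two ends of one chain are joined. Which bond is new? C8-C9 forms and closes the ring. Which bond is gone? As drawn, none breaks. C2-C9 drops to a single bond and N1-C2 rises to a double bond. The triple bond C8-N5 is drawn as a double bond on the product side. The formal charges on N1 and N5 are gone from the drawing of the product.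

Each reaction energy is taken between the reactant and the product, each at its lowest located minimum; both levels are run on one set of geometries, from B3LYP-D3(BJ)/def2-SVP; the comparison is of electronic energies in the gas phase. This step's reaction energy is -40.3 kcal/mol at B3LYP-D3(BJ)/def2-SVP and -51.4 kcal/mol at ωB97M-V/def2-TZVP; that is a shift of -11.1 kcal/mol. For this class (133 counted steps), the median shift is -11.2 kcal/mol, with eight of ten between -12.4 kcal/mol and -10.3 kcal/mol; this step, one of those counted, lies inside that span. For a further step in this class, take 11.2 kcal/mol off the value at B3LYP-D3(BJ)/def2-SVP, and the result estimates that step's reaction energy at ωB97M-V/def2-TZVP, usually to within 1.2 kcal/mol, as far as that span reaches from the median; it is the shift's spread that the margin measures: how near either level comes to the true value is another matter. For this step the rule yields -40.3 kcal/mol less 11.2 kcal/mol, that is -51.5 kcal/mol, against -51.4 kcal/mol at ωB97M-V/def2-TZVP, a gap of 0.1 kcal/mol, inside the margin.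

How often such an estimate holds was counted on some computed cases of the class; for further cases it may hold less often.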